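Question: for the step `C[C:8](=[O:7])[NH:2][NH:4][C:9]#N>>C/[C:8]([O:7][C:9]#N)=[NH+:2]/[NH-:4]`, how high is the barrier, and how does the number move when the level of theory is changed on the same set of stationary points?

At the saddle point the reacting atoms form a ring of five: C9, N4, N2, C8 and O7. The drawn structures tell what happens inside it. In the reactant `C[C:8](=[O:7])[NH:2][NH:4][C:9]#N` the cyano carbon C9 hangs on the outer hydrazide nitrogen N4, which is joined to N2, and N2 is joined to the carbonyl carbon C8 that carries O7. In the product `C/[C:8](=[NH+:2]/[NH-:4])[O:7][C:9]#N` the cyano group sits on the oxygen. So C9-O7 forms and N4-C9 breaks, in the same step. The bond C8-O7, drawn double in the reactant, drops to a single bond, N2-C8 rises from a single to a double bond, and O7 now links C8 to the cyano carbon. The drawing of the product also places a positive formal charge on N2 and a negative one on N4, while the reactant is drawn free of formal charges. The methyl group on C8 and the nitrogen end of the cyano group keep their bonds throughout.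

Two things are open. What does the passage of the cyano group from N4 to O7 cost? And how does that cost change from one level to the next, when the structures themselves stay as they were optimised?

A convention comes before any energy: unless something else is named, an energy here is an electronic energy at B3LYP-D3(BJ)/def2-SVP in the gas phase, and a barrier is counted from the minimum at the reactant end of the path.

For the climb to the saddle point, the calculation gives the following: with the saddle point and the minima on both sides kept as optimised at B3LYP-D3(BJ)/def2-SVP, the barrier in electronic energy above the minimum at the reactant end of the path in the gas phase comes to 68.5 kcal/mol at B3LYP-D3(BJ)/def2-SVP, 69.4 kcal/mol at M06-2X/def2-TZVP and 70.6 kcal/mol at ωB97M-V/def2-TZVP.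

The energy of the charge-separated product relative to the reactant is the next question. At the geometry's own level the calculation gives a 53.5 kcal/mol reaction energy in electronic energy between the minima at the two ends of the path at B3LYP-D3(BJ)/def2-SVP in the gas phase. The second level gives a 54.1 kcal/mol reaction energy in electronic energy between the minima at the two ends of the path at M06-2X/def2-TZVP//B3LYP-D3(BJ)/def2-SVP in the gas phase. The third gives a 56.9 kcal/mol reaction energy in electronic energy between the minima at the two ends of the path at ωB97M-V/def2-TZVP//B3LYP-D3(BJ)/def2-SVP in the gas phase.

Last come the shifts of the barrier, in the same order of levels. According to the calculation, set against B3LYP-D3(BJ)/def2-SVP, M06-2X/def2-TZVP//B3LYP-D3(BJ)/def2-SVP moves the barrier, counted from the minimum at the reactant end of the path, by 1.0 kcal/mol, which counts as about the same, both in electronic energy in the gas phase. For the remaining level, set against B3LYP-D3(BJ)/def2-SVP, ωB97M-V/def2-TZVP//B3LYP-D3(BJ)/def2-SVP raises the barrier, counted from the minimum at the reactant end of the path, by 2.2 kcal/mol, both in electronic energy in the gas phase.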